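`C[N:7]([CH2:1][CH:3]=[CH2:5])[C:4](c1ccc(Cl)cc1)=[CH2:9]`

The nitrogen N7 carries three groups: a methyl group, the allyl chain that starts at C1, and C4. C4 bears a para-chlorophenyl group and is joined by a double bond to the methylene end C9. Along the allyl chain, C1 is bonded to C3, and C3 is joined by a double bond to the methylene end C5. So N7 links two carbon chains, C4 and C9 on the one side and C1, C3 and C5 on the other, and their outer ends are C9 and C5. The step as drawn is `C[N:7]([CH2:1][CH:3]=[CH2:5])[C:4](c1ccc(Cl)cc1)=[CH2:9]>>C/[N:7]=[C:4](/c1ccc(Cl)cc1)[CH2:9][CH2:5][CH:3]=[CH2:1]`.

The step drawn here, read from left to right, is a Claisen-type [3,3]-sigmatropic rearrangement of an allyl vinyl or allyl aryl ether, sulfide or amine.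

Comparing the two sides of the arrow, C9-C5 forms and N7-C1 breaks. C4-N7 rises to a double bond, and C1-C3 rises to a double bond. C9-C4 drops to a single bond, and C3-C5 drops to a single bond. The methyl group stays on N7 and the para-chlorophenyl group stays on C4. The new carbon chain runs from C4 through C9 and C5 to C3, with a double bond between C3 and C1.

The setting, unless another is named: electronic energy, B3LYP-D3(BJ)/def2-SVP, the gas phase, with a barrier measured from the minimum at the reactant end of the path. Throughout, by bond order is meant the Wiberg bond order in the IAO basis. The atoms to watch along the path are C9 and C5 on the one side, N7 and C1 on the other. The point at 2% of the stretch of the path in which the bonds change has an electronic energy at B3LYP-D3(BJ)/def2-SVP in the gas phase of 12.8 kcal/mol above the minimum at the reactant end of the path, with 2.64 Å for C9-C5 (bond order 0.06), 1.51 Å for N7-C1 (0.93).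

The path runs in one stage. Where does the transition state lie? The transition state is reached at 50% of the stretch of the path in which the bonds change. There the reacting atoms form a ring of six atoms, in the chair form.

Does this transition state count as early, central or late in bond order? At the transition state the two forming and breaking bonds stand, on average, at 47% of their change in bond order; under 40% counts as early and over 60% as late, so it is central; the per cent of the stretch measures something else, the place on the way.

How high does it stand? The calculation puts the climb at a 32.4 kcal/mol barrier above the minimum at the reactant end of the path, in electronic energy at B3LYP-D3(BJ)/def2-SVP in the gas phase. Beside it stands a 36.9 kcal/mol barrier above the minimum at the reactant end of the path, in electronic energy at ωB97M-V/def2-TZVP//B3LYP-D3(BJ)/def2-SVP in the gas phase.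

The bonds to read at that transition state are C9-C5 and N7-C1. What lengths and bond orders do they have there? The point at 50% of the stretch of the path in which the bonds change has an electronic energy at B3LYP-D3(BJ)/def2-SVP in the gas phase of 32.4 kcal/mol above the minimum at the reactant end of the path, with 2.13 Å for C9-C5 (bond order 0.45), 1.94 Å for N7-C1 (0.50).

From the point at 50% of that stretch the energy has 39.1 kcal/mol yet to fall to the minimum at the product end of the path. The step comes to a reaction energy of -6.7 kcal/mol between the minima at the two ends of the path, in electronic energy at B3LYP-D3(BJ)/def2-SVP in the gas phase.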